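In the ketene `O=[C:1]=[CH:7]Cl`, C1 carries a doubly bonded oxygen and is joined by a double bond to C7, and C7 bears the chlorine and one hydrogen. In the aldehyde `Fc1ccc([CH:3]=[O:6])cc1`, the carbonyl carbon C3 bears a hydrogen and a para-fluorophenyl ring, and O6 is its doubly bonded oxygen. The chlorine thus sits directly on a reacting atom, whereas the fluorine stands on the ring, para to C3. The product, `O=[C:1]1[O:6][C@H:3](c2ccc(F)cc2)[C@@H:7]1Cl`, holds a four-membered ring with one oxygen in it. Two bonds form, C7-C3 and C1-O6. C7-C1 drops to a single bond, and so does C3-O6. The chlorine stays on C7 and the aryl ring stays on C3, so these two groups end up on neighbouring ring atoms.

From the structures one would expect the path to open with O6 pushing a lone pair toward C1. The forecaster reasoned that C1 would be strongly electrophilic because it sat between the carbonyl oxygen and C7. It thought that the chlorine on C7 would make C1 more electrophilic still. C1-O6 should then form first and should be well advanced at the transition state, while C7-C3 would form only beyond the saddle point. The forecaster pictured two stages within a single transition state: an attack of oxygen on carbon, then closure of the carbon-carbon bond. The transition state should be central in overall progress, with one bond largely made and the other still long. The forecaster argued that the aldehyde oxygen would be a weak nucleophile and that closing a four-membered ring would add to the cost. It expected the chlorine to lower the barrier somewhat.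

The calculation now takes over from the structures. What follows is electronic energy at B3LYP-D3(BJ)/def2-SVP in the gas phase wherever nothing else is named, with each barrier counted from the complex of the two partners. The bond orders are of Wiberg's kind, in the IAO basis. The climb to the saddle point comes out as a 19.4 kcal/mol barrier in electronic energy above the complex of the two partners at B3LYP-D3(BJ)/def2-SVP in the gas phase. Beside it stands a 23.6 kcal/mol barrier in electronic energy above the complex of the two partners at ωB97M-V/def2-TZVP//B3LYP-D3(BJ)/def2-SVP in the gas phase. For the height of the saddle point, the blind forecast of 28.0 kcal/mol for the barrier in electronic energy above the complex of the two partners at B3LYP-D3(BJ)/def2-SVP in the gas phase lies 8.6 kcal/mol over the calculated value.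

The height of the climb is one question, and its place along the path is another. Where does the transition state lie? The transition state comes at 24% of the stretch of the path in which the bonds change. The blind forecast that the transition state would be central does not hold: judged by how far the bond changes have come, the transition state is early.

Along the path, the place to look is the pair of contacts C7-C3 and C1-O6. 50% into the stretch of the path in which the bonds change, the electronic energy at B3LYP-D3(BJ)/def2-SVP in the gas phase stands at 14.5 kcal/mol above the complex of the two partners; C7-C3 is 2.12 Å long (bond order 0.55), C1-O6 is 1.44 Å long (0.84). The same two contacts come up again near the product end of the stretch. 98% into that stretch the energy stands at -8.5 kcal/mol; C7-C3 is 1.62 Å long (bond order 0.91), C1-O6 is 1.39 Å long (0.98).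

Do the two new bonds change together or one after the other? C1-O6 reaches half of its change at 24% of the stretch of the path in which the bonds change, and C7-C3 reaches half of its change at 45% of that stretch. At the transition state, C1-O6 is further along than C7-C3. The shape of the path comes next: the blind forecast that the path would run in two stages does not hold: along the path the bonds change in one stage. The forecast that C1-O6 would change before C7-C3 along the path has the numbers leaning in its favour: they put C1-O6 ahead, though not by enough on every measure for a firm call.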